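Look at the reactant with me, `C=[C:1](C/[CH:3]=[CH:4]/N)[NH:5]N`, and see what sits on the reacting atoms. C1 carries a terminal methylene group and the hydrazino nitrogen N5, which itself bears a further amino group. A methylene link joins C1 to C3. C3 is doubly bonded to C4, and C4 carries an amino group. Now the product, `C=[C:1]1C[CH:3]1[CH:4](N)[NH:5]N`. What has happened? C1-C3 forms, so a three-membered ring closes, made of C1, the linking methylene carbon and C3. N5-C4 forms and N5-C1 breaks, so the hydrazino group has moved from one carbon to the other. C4-C3 drops to a single bond. The exocyclic methylene stays on C1, and C4 ends up saturated, with both nitrogen groups on it. At the transition state the reacting atoms C1, C3, C4 and N5 make a ring of four atoms.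

What would you say from the structures alone? A forecaster who saw no number reasoned that the amino group on C4 makes C3 the nucleophilic carbon. It reasoned that C3 would therefore close onto C1 at the outset. The forecaster thought that N5 would have cause to leave C1 only once the ring bond was there, so the path should run in two stages over a single saddle point. The forecaster judged that the product should lie above the reactant, so the transition state should be late. The forecaster also expected a costly barrier, since it thought that shifts through so small a cyclic array are demanding and that the hydrazino nitrogen should be a reluctant leaving group.

Now walk the path. Two conventions come before anything else. On energies, barriers are counted from the minimum at the reactant end of the path; unless something else is named they are given in electronic energy, in the gas phase, at B3LYP-D3(BJ)/def2-SVP. On bonds, by bond order is meant the Wiberg bond order in the IAO basis.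

Go straight to the top of the path and look at all three bonds around C1, C4 and N5 there: 58% into the stretch of the path in which the bonds change, the electronic energy at B3LYP-D3(BJ)/def2-SVP in the gas phase stands at 77.9 kcal/mol above the minimum at the reactant end of the path; C1-C3 is 1.78 Å long (bond order 0.59), N5-C4 is 1.57 Å long (0.82), N5-C1 is 1.62 Å long (0.72). Which bond sets off the sequence? In the calculation, along the path N5-C4 changes before C1-C3. So the forecast that C3 would close onto C1 at the outset does not hold. And the old bond of the nitrogen? Here along the path N5-C1 lags behind N5-C4. As for the ring bond against the breaking bond, the blind forecast that C1-C3 would change before N5-C1 along the path has the numbers leaning its way: they put C1-C3 ahead of N5-C1, though not by enough on every measure for a firm call.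

How many phases does the path have? The forecast that the path would run in two stages does not hold: along the path the bonds change in one stage. Where does the saddle point sit between the two ends? On that count, the forecast that the transition state would be late does not hold: judged by how far the bond changes have come, the transition state is central.

How high is the climb? The path's own level yields a 77.9 kcal/mol barrier in electronic energy above the minimum at the reactant end of the path at B3LYP-D3(BJ)/def2-SVP in the gas phase. A single-point energy on the same geometries leaves a 75.4 kcal/mol barrier in electronic energy above the minimum at the reactant end of the path at ωB97M-V/def2-TZVP//B3LYP-D3(BJ)/def2-SVP in the gas phase. Regarding the height, the blind forecast of 45.0 kcal/mol for the barrier in electronic energy above the minimum at the reactant end of the path at B3LYP-D3(BJ)/def2-SVP in the gas phase came out 32.9 kcal/mol too low.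

Finally, move to the product end of the stretch and check where N5 now stands relative to its two carbons, and what the energy is: 99% into the stretch of the path in which the bonds change, the electronic energy at B3LYP-D3(BJ)/def2-SVP in the gas phase stands at 42.5 kcal/mol above the minimum at the reactant end of the path; C1-C3 is 1.49 Å long (bond order 0.96), N5-C4 is 1.49 Å long (0.94), N5-C1 is 2.27 Å long (0.08).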